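What can be read off the drawings before any number is asked for? The first partner is `C=[C:9]=[CH:8][CH2:5]C`. Its central allene carbon is C9, bound on one side to a terminal methylene group and on the other side to C8. C8 carries one hydrogen and is joined to C5, and C5 bears a methyl group and the hydrogen H5. The second partner is `O=[C:1]=[NH:3]`, in which C1 stands between an oxygen and N3, and N3 carries a hydrogen of its own. The product is `C=[C:9]([C:1](=O)[NH2:3])/[CH:8]=[CH:5]\C`. To get there, C1-C9 forms, N3-H5 forms and C5-H5 breaks. In the drawings C9-C8 drops to a single bond, C8-C5 rises to a double bond, and C1-N3 drops to a single bond. At the transition state the reacting atoms form a ring of six atoms.

What would one say from the structures alone? The forecaster reasoned that C1 is a strong electrophile and that C9 is a good nucleophile. It reasoned that the carbon-carbon bond should therefore run ahead of the hydrogen transfer, and it expected the shift of H5 to finish beyond the summit. The forecaster concluded that the path would count as two stages through a single transition state. Within the transfer itself, the forecaster thought that H5 would leave C5 before nitrogen takes it up, since growing positive character at C8 should push it off. For the height, the forecaster argued that an activated partner and a conjugated product should help, while a six-centre hydrogen transfer would always cost something. It guessed a transition state that would be central on the path.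

Two conventions have to be fixed before any of this can be checked. On the energies: the level is B3LYP-D3(BJ)/def2-SVP in the gas phase and the energies are given in electronic energy, unless something else is named; a barrier is counted from the complex of the two partners. On the bonds: bond orders are Wiberg bond orders in the IAO basis.

Where do the three atom pairs stand at the reactant end of the stretch? 3% into the stretch of the path in which the bonds change, the electronic energy at B3LYP-D3(BJ)/def2-SVP in the gas phase stands at 18.8 kcal/mol above the complex of the two partners; C1-C9 is 2.42 Å long (bond order 0.07), N3-H5 is 2.01 Å long (0.04), C5-H5 is 1.10 Å long (0.88).

How high is the summit? The path tops out with a 36.2 kcal/mol barrier in electronic energy above the complex of the two partners at B3LYP-D3(BJ)/def2-SVP in the gas phase. A second level on the same geometries yields a 43.3 kcal/mol barrier in electronic energy above the complex of the two partners at ωB97M-V/def2-TZVP//B3LYP-D3(BJ)/def2-SVP in the gas phase. Against the first of these, the blind forecast of 26.0 kcal/mol for the barrier in electronic energy above the complex of the two partners at B3LYP-D3(BJ)/def2-SVP in the gas phase came out 10.2 kcal/mol too low.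

Where on the path does that summit lie? The transition state lies at 50% of the stretch of the path in which the bonds change. As to its character, the blind forecast that the transition state would be central does not hold: judged by how far the bond changes have come, the transition state is early.

What remains to look at beyond the summit is H5, between C5 and N3, and the distance from C1 to C9. 73% into the stretch of the path in which the bonds change, the electronic energy at B3LYP-D3(BJ)/def2-SVP in the gas phase stands at 10.9 kcal/mol above the complex of the two partners; C1-C9 is 1.87 Å long (bond order 0.70), N3-H5 is 1.03 Å long (0.79), C5-H5 is 1.74 Å long (0.09).

Does the change come in separate portions? The blind forecast that the path would run in two stages does not hold: along the path the bonds change in one stage.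

And which of the two bonds to H5 moves sooner? C5-H5 reaches half of its change at 54% of the stretch of the path in which the bonds change, and N3-H5 reaches half of its change at 56% of that stretch. On that sequence, the blind forecast that C5-H5 would change before N3-H5 along the path stays open: the calculation does not settle it.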